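`COc1ccccc1[N+:9]([BH-:4](C)C)=[CH2:3]>>COc1ccccc1[N:9]([B:4](C)C)[CH3:3]`

`C[BH-:4](C)[N+:9](c1cccc(Cl)c1)=[CH2:3]>>C[B:4](C)[N:9](c1cccc(Cl)c1)[CH3:3]`

As drawn, from left to right, either reaction is a hydride shift from boron to carbon in the Lewis adduct of a borane and an imine.

In the 2-methoxyphenyl member and the 3-chlorophenyl member alike, the boron atom B4 carries two methyl groups and the hydrogen H4 and is bonded to the nitrogen N9, and N9 is doubly bonded to the methylene carbon C3. B4 bears a formal negative charge and N9 a formal positive charge. In both reactions H4 passes from boron to carbon: the H4-C3 bond forms, the B4-H4 bond breaks, and C3-N9 drops to a single bond. The group that is changed is the aryl ring on N9. N9 is bonded to both C3 and B4, and so the ring stands next to the atoms that exchange H4. In the 2-methoxyphenyl member a methoxy group sits on the ring carbon adjacent to the one bonded to N9. In the 3-chlorophenyl member a chlorine atom sits one ring carbon beyond that position. Each substituent thus lies further off, on the ring. The products are neutral aminoboranes: N9 bears the aryl ring, a methyl group built from C3 and the former H4, and B4, which keeps its two methyl groups and is now three-coordinate.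

Which barrier is the lower is said only for gaps over 1.0 kcal/mol; each structure is optimised at B3LYP-D3(BJ)/def2-SVP, and the harmonic frequencies are computed on it at the same level; both members' barriers are counted from the reactant at its lowest located minimum; the level B3LYP-D3(BJ)/def2-SVP and the gas phase apply to every barrier here; zero-point-corrected means that the zero-point energy of the harmonic vibrations is added to the electronic energy.

The barriers in electronic energy are 25.8 kcal/mol for the 2-methoxyphenyl member and 24.6 kcal/mol for the 3-chlorophenyl member: the two lie 1.2 kcal/mol apart, and the 3-chlorophenyl member has the lower barrier.

The 2-methoxyphenyl member comes to a barrier of 24.3 kcal/mol in the zero-point-corrected energy, the 3-chlorophenyl member to one of 22.9 kcal/mol; between the two lies a gap of 1.4 kcal/mol, the 3-chlorophenyl member being the lower.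

Between electronic energy and the zero-point-corrected energy the two barriers move by -1.5 kcal/mol (the 2-methoxyphenyl member) and -1.7 kcal/mol (the 3-chlorophenyl member); taken as the 3-chlorophenyl member's barrier less the 2-methoxyphenyl member's, the gap is -1.2 kcal/mol in electronic energy and -1.4 kcal/mol in the zero-point-corrected energy, a move of 0.2 kcal/mol.

Among 130 counted pairs that 95 reactions of the class form, a single barrier moves by a median of 1.4 kcal/mol, the gap of a pair by a median of 0.2 kcal/mol, signs left aside; eight of ten gaps stay within 0.4 kcal/mol; 83 of the pairs have a gap that is called in electronic energy: in the zero-point-corrected energy the order is kept in 80 of these, turned round in none and too close to call in 3; this pair is one of those counted.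

As for a further pair of this class, take the gap in electronic energy as the estimate of the gap in the zero-point-corrected energy, usually to within 0.4 kcal/mol; against a gap's 0.2 kcal/mol, a barrier's own median move is 1.4 kcal/mol: twice as much or more; how true the harmonic treatment is lies outside these numbers.

The gap of this pair moves by 0.2 kcal/mol, which lies within the 0.4 kcal/mol that covers eight cases of ten; the pair's order holds: the 3-chlorophenyl member has the lower barrier in electronic energy and in the zero-point-corrected energy.

How often such an estimate holds was counted on some computed cases of the class; for further cases it may hold less often.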